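Start from what is drawn: `COC(=O)[C:2]#[N+:8][N-:5]C.COB(OC)[C:9]#[CH:4]>>COB(OC)[c:9]1[c:2](C(=O)OC)[n:8][n:5](C)[cH:4]1`. In the first molecule, C2 carries the methyl ester group and has a triple bond to N8, which holds the formal positive charge. N5 is bonded to N8, holds the formal negative charge and bears a methyl group. In the second molecule, C9 bears boron with its two methoxy groups, and C4 carries one hydrogen. A triple bond joins C9 and C4. Two bonds form, C2-C9 and N5-C4. The product is a five-membered ring with two adjacent nitrogens, and the boron group and the ester group stand on neighbouring ring carbons.

The step drawn here, read from left to right, is a 1,3-dipolar cycloaddition of a nitrile imine to an alkyne.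

The forecaster reasoned that the ester group makes C2 the electrophilic end of the dipole and that N5 is the nucleophilic end. It thought that the boron group polarizes the alkyne so that C9 and C4 match those two ends. The forecaster reasoned that nitrile imines are very reactive dipoles and that the alkyne would pay back through the new ring. The forecaster argued that two new sigma bonds replacing two pi bonds would make the reaction energy strongly negative.

Now the calculation. Unless something else is named, an energy here is an electronic energy at ωB97M-V/def2-TZVP on geometries from B3LYP-D3(BJ)/def2-SVP in the gas phase and a barrier is counted from the separated molecules. The saddle point sits at a barrier of 4.7 kcal/mol above the separated molecules, in electronic energy at ωB97M-V/def2-TZVP//B3LYP-D3(BJ)/def2-SVP in the gas phase. Concerning the height of this climb, the blind forecast of 12.0 kcal/mol for the barrier in electronic energy above the separated molecules at ωB97M-V/def2-TZVP//B3LYP-D3(BJ)/def2-SVP in the gas phase came out 7.3 kcal/mol too high.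

Next, the kinds of energy. With zero-point energy the step has a barrier of 5.3 kcal/mol above the separated molecules, in electronic energy with zero-point energy at ωB97M-V/def2-TZVP//B3LYP-D3(BJ)/def2-SVP in the gas phase. The enthalpy of activation is the difference in enthalpy between the transition state and the reactants at a given temperature and constant pressure: the heat taken up in reaching the saddle point. Enthalpy puts the step at a barrier of 4.9 kcal/mol above the separated molecules, in enthalpy at ωB97M-V/def2-TZVP//B3LYP-D3(BJ)/def2-SVP in the gas phase. Free energy comes next, with a barrier of 18.7 kcal/mol above the separated molecules, in free energy (harmonic, 1 atm) at ωB97M-V/def2-TZVP//B3LYP-D3(BJ)/def2-SVP in the gas phase. The low modes after Grimme give a barrier of 19.4 kcal/mol above the separated molecules, in free energy (low modes after Grimme, 1 atm) at ωB97M-V/def2-TZVP//B3LYP-D3(BJ)/def2-SVP in the gas phase. With the other standard state, the harmonic treatment stands at a barrier of 16.8 kcal/mol above the separated molecules, in free energy (harmonic, 1 M) at ωB97M-V/def2-TZVP//B3LYP-D3(BJ)/def2-SVP in the gas phase. The low-mode treatment at that standard state stands at a barrier of 17.5 kcal/mol above the separated molecules, in free energy (low modes after Grimme, 1 M) at ωB97M-V/def2-TZVP//B3LYP-D3(BJ)/def2-SVP in the gas phase.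

From where is the barrier counted? The two partners also form a complex at the reactant end of the path, a minimum of its own. Counted from that complex, the step has a barrier of 10.3 kcal/mol above the complex of the two partners, in electronic energy at ωB97M-V/def2-TZVP//B3LYP-D3(BJ)/def2-SVP in the gas phase. The same zero in free energy gives a barrier of 11.9 kcal/mol above the complex of the two partners, in free energy (low modes after Grimme, 1 M) at ωB97M-V/def2-TZVP//B3LYP-D3(BJ)/def2-SVP in the gas phase. Counted from the complex of the two partners the barrier in electronic energy at B3LYP-D3(BJ)/def2-SVP in the gas phase is 8.4 kcal/mol higher than counted from the separated molecules. One caution: in a basis of this size each partner borrows the other's basis functions once the two are close, which lowers the complex and the transition state by a few kcal/mol against the separated molecules (basis-set superposition).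

Last, where the step leads. The separated sides show a -112.5 kcal/mol reaction energy between the separate, relaxed molecules of the two sides, in electronic energy at ωB97M-V/def2-TZVP//B3LYP-D3(BJ)/def2-SVP in the gas phase. The blind forecast of -72.0 kcal/mol for the reaction energy in electronic energy between the separate, relaxed molecules of the two sides at ωB97M-V/def2-TZVP//B3LYP-D3(BJ)/def2-SVP in the gas phase came out 40.5 kcal/mol too high. The path shows a -105.8 kcal/mol reaction energy between the minima at the two ends of the path, in electronic energy at ωB97M-V/def2-TZVP//B3LYP-D3(BJ)/def2-SVP in the gas phase. The same path shows a -101.9 kcal/mol reaction energy between the minima at the two ends of the path, in electronic energy at B3LYP-D3(BJ)/def2-SVP in the gas phase.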